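`CC(C)C[C@H:7]1[CH:3]=[CH:2][CH2:6][S:5]1(=O)=O`

As drawn, C7 carries an isobutyl group and one hydrogen and is bonded directly to the sulfur S5, while C6, on the other side of S5, is a methylene carbon with two hydrogens and no substituent. S5 bears two oxygens, each drawn with a double bond. C3 and C2 carry one hydrogen each and are joined by the double bond of the ring; C3 is the neighbour of C7, and C2 is the neighbour of C6. The branch of the isobutyl group stands one carbon away from C7: a methylene links C7 to the carbon that holds the two methyl groups. The step is drawn as `CC(C)C[C@H:7]1[CH:3]=[CH:2][CH2:6][S:5]1(=O)=O>>CC(C)C/[CH:7]=[CH:3]/[CH:2]=[CH2:6].O=[S:5]=O`. The step drawn here, read from left to right, is a cheletropic loss of sulfur dioxide from a 3-sulfolene to a diene.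

The reactant `CC(C)C[C@H:7]1[CH:3]=[CH:2][CH2:6][S:5]1(=O)=O` is a five-membered ring of one sulfur atom and four carbon atoms. Its one substituent on carbon is the isobutyl group, so the two carbons attached to sulfur differ: one is a substituted ring carbon with a drawn configuration, the other an unsubstituted methylene. The right-hand side holds two molecules, the open-chain diene `[CH2:6]=[CH:2]/[CH:3]=[CH:7]/CC(C)C` and sulfur dioxide `O=[S:5]=O`. Two bonds break, C7-S5 and C6-S5, and S5 leaves with its two oxygens. The carbon skeleton makes no new connection between atoms; its double bonds change places. C7-C3 rises to a double bond. C2-C6 rises to a double bond. C3-C2 drops to a single bond. The four carbons C7, C3, C2 and C6 thus stay joined in the same sequence, now as an open chain. C6 becomes the terminal methylene of the diene, with the same two hydrogens that it has in the ring. C7 ends as a doubly bonded carbon that still holds the isobutyl group and one hydrogen. The drawn configuration at C7 is gone, and the double bond C7-C3 is drawn trans. All three species are drawn neutral.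

Counted from the minimum at the reactant end of the path, the energies are electronic, at B3LYP-D3(BJ)/def2-SVP in the gas phase; how far a bond has come is measured by the share made of its change in Wiberg bond order from end to end of the path. The step has a barrier of 19.1 kcal/mol and a reaction energy of +4.0 kcal/mol. At the saddle point C7-S5 measures 2.43 Å (bond order 0.29) and C6-S5 measures 2.19 Å (bond order 0.42). 53%: so far, on the mean, the two breaking bonds have come at the saddle point; over 408 steps of the class, computed alike, the median is 54%, and the middle eight tenths run from 50% to 58%: this step lies inside that span. Up to a reaction energy of +1.1 kcal/mol, their median, these steps make up the half with the lower reaction energies, with saddle points at a median of 54%; the other half at 55%: within a point of each other: in this class the two halves do not part; this step is of the half with the higher reaction energies. Beside two other classes computed alike, from the most downhill on, each with its median reaction energy and the median of how far the bonds have come at its saddle points: a 1,3-dipolar cycloaddition of an azomethine imine to an alkene, 120 steps: -37.5 kcal/mol, 31%; a transfer of two hydrogens from formic acid to an imine, drawn as one step, 37 steps: -17.3 kcal/mol, 50%; this step's class, 408 steps: +1.1 kcal/mol, 54%. A next step of this step's class has 4 points to allow for around the class's median: eight of ten or more of its steps keep within that. With the geometries unchanged, a better level, ωB97M-V/def2-TZVP, gives this step a barrier of 32.2 kcal/mol. For steps of this kind ωB97M-V/def2-TZVP puts the reaction energy about 13 kcal/mol higher than B3LYP-D3(BJ)/def2-SVP does, which would make it about +17 kcal/mol for this step. At ωB97M-V/def2-TZVP the median reaction energy for this step's class would be about +14 kcal/mol in place of +1.1 kcal/mol.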